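Let us put both partners on the board as they stand at the reactant end, every bond still as drawn. On the left is `Br[C:1]#[N+:6][O-:7]`: a bromine on C1, then C1 triply bonded to N6, then N6 singly bonded to O7, with the positive formal charge on N6 and the negative one on O7. On the right is `COC(=O)[C:5]#[C:4]C(F)(F)F`: an alkyne, C4 and C5, where C4 carries the trifluoromethyl group and C5 carries the methyl ester group.

Now the product, `COC(=O)[c:5]1[o:7][n:6][c:1](Br)[c:4]1C(F)(F)F`. It holds a five-membered ring. We walk round it: C1, N6, O7, C5, C4 and back to C1. Two links in that ring are absent on the reactant side. C1-C4 forms, and O7-C5 forms. The bromine stays on C1, the trifluoromethyl group stays on C4, the ester stays on C5.

So we have our questions for the walk. Where on the path does the transition state lie? How high is it? Do the bonds change in one go or in separate episodes? And what do the two new contacts look like at the points where we stop?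

Before we quote anything, two conventions. For all that concerns bonding, the bond orders are of Wiberg's kind, in the IAO basis and the charges are IAO charges. For all that concerns height, energies are given in electronic energy at B3LYP-D3(BJ)/def2-SVP in the gas phase, unless something else is named, and a barrier is counted from the complex of the two partners.

We stop near the start of the stretch and look at the two gaps between the partners, carbon to carbon and oxygen to carbon: at 3% of the stretch of the path in which the bonds change the electronic energy at B3LYP-D3(BJ)/def2-SVP in the gas phase is 8.1 kcal/mol above the complex of the two partners, with C1-C4 at 2.54 Å (bond order 0.08), O7-C5 at 2.53 Å (0.07).

Next we want to know where the top is, and the calculation tells us that the transition state comes at 24% of the stretch of the path in which the bonds change. In terms of bonding, judged by how far the bond changes have come, the transition state is early. The reacting atoms there form a ring of five atoms, the same five that we walked round in the product.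

We make our second stop right beside that top and look again at the same two contacts, their lengths and their bond orders: at 25% of the stretch of the path in which the bonds change the electronic energy at B3LYP-D3(BJ)/def2-SVP in the gas phase is 10.8 kcal/mol above the complex of the two partners, with C1-C4 at 2.25 Å (bond order 0.26), O7-C5 at 2.33 Å (0.19).

What about the episodes? Following the path through to the product end, along the path the bonds change in one stage. For each new link we can also ask where it reaches its midpoint: C1-C4 is half changed at 48% of the stretch of the path in which the bonds change, and O7-C5 is half changed at 60% of that stretch.

That leaves the height. The path's own top corresponds to a barrier of 10.8 kcal/mol in electronic energy above the complex of the two partners at B3LYP-D3(BJ)/def2-SVP in the gas phase. On the same geometries, the second method yields a barrier of 13.3 kcal/mol in electronic energy above the complex of the two partners at ωB97M-V/def2-TZVP//B3LYP-D3(BJ)/def2-SVP in the gas phase.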